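The question: in which two orientations can `C/N=[N+](\C)[N-]C(C)=O` add to `CC#CSC`, how high is the barrier of each, and how do the two transition states compare?

As drawn, `CC(=O)[N-:7]/[N+:5](C)=[N:8]/C` is a chain of three nitrogens. N7 at one end carries the acetyl group and the formal negative charge, the central N5 carries a methyl group and the formal positive charge, and N8 at the other end carries a methyl group. In `CS[C:6]#[C:2]C` the triple bond joins C6, which bears the methylthio group, to C2, which bears a methyl group. Each end of the chain has to bond to one carbon of the triple bond, and N5 stays between N7 and N8, so a ring of five atoms closes: N5, N7, N8, C2 and C6.

The fork lies in which end meets which carbon. On path 1, N8-C2 and N7-C6 form, as in `CC(=O)[N-:7]/[N+:5](C)=[N:8]/C.CS[C:6]#[C:2]C>>CS[C:6]1=[C:2](C)[N:8](C)[N:5](C)[N:7]1C(C)=O`, and the nitrogen with the acetyl group stands next to the carbon with the methylthio group in the product. On path 2, N8-C6 and N7-C2 form, as in `CC(=O)[N-:7]/[N+:5](C)=[N:8]/C.CS[C:6]#[C:2]C>>CS[C:6]1=[C:2](C)[N:7](C(C)=O)[N:5](C)[N:8]1C`, and the nitrogen with the acetyl group stands next to the carbon with the methyl group. The remaining changes can be read off both products alike: N8-N5, drawn double in the reactant, is drawn single, and C2-C6, drawn triple, is drawn double.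

Three things are open. How long are the new bonds at each transition state? How high is each barrier? What distinguishes the two saddle points?

Take path 1 and its two new bonds. In the optimised saddle point, N7-C6 at the transition state of path 1, 2.24 Å, is longer than N8-C2, 2.08 Å.

Now path 2, where the reacting atoms form a ring of five atoms at the transition state. There the geometry has the opposite pairing of nitrogen and carbon, and N8-C6 at the transition state of path 2, 2.21 Å, and N7-C2, 2.18 Å, are about the same.

Energies come next, and unless something else is named, an energy here is an electronic energy at ωB97M-V/def2-TZVP on geometries from B3LYP-D3(BJ)/def2-SVP in the gas phase, and a barrier is counted from the separated molecules. With both paths on this common zero, going from path 1 to path 2 lowers the barrier in electronic energy above the separated molecules at ωB97M-V/def2-TZVP//B3LYP-D3(BJ)/def2-SVP in the gas phase by 6.4 kcal/mol, from 16.5 kcal/mol to 10.1 kcal/mol. Path 2 is favoured over path 1, of the paths computed.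

What, then, distinguishes the two transition states? Begin with the progress of the new bonds. The bond orders are of Wiberg's kind, in the IAO basis, at B3LYP-D3(BJ)/def2-SVP, and the mean share of their change in bond order that the two forming bonds have made at the transition state of path 1, 31%, and that at the transition state of path 2, 29%, are about the same. On the position of the saddle points along the paths, the transition state is early in both paths.

How evenly do the two new bonds develop on each path? The calculation has an answer in one number per path: the synchronicity at the transition state of path 1, 0.88, is smaller than that at the transition state of path 2, 0.99. Taking the two new bonds of the second orientation, N8-C6 and N7-C2 are about equally far along at the transition state of path 2.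

The two products differ in the place of the acetyl group on the ring. For these two rings, the reaction energy in electronic energy between the separate, relaxed molecules of the two sides at ωB97M-V/def2-TZVP//B3LYP-D3(BJ)/def2-SVP in the gas phase on path 1, -63.7 kcal/mol, is higher than that on path 2, -67.1 kcal/mol.

A second pair of barriers stands beside the first: the barrier in electronic energy above the separated molecules at B3LYP-D3(BJ)/def2-SVP in the gas phase on path 1, 9.2 kcal/mol, is higher than that on path 2, 4.0 kcal/mol.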